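Question: how high is the barrier to this step at each level of theory used on one set of optimised structures, and how far does each value lie from the value at the level of those structures?

The five-membered ring of the reactant, `C[c:4]1[n:7][n:3][n:8](-c2ccccc2OC(F)(F)F)[n:2]1`, carries a methyl group on C4 and a phenyl ring on N8, and that phenyl ring bears a trifluoromethoxy group on the carbon next to the one bonded to N8. N2 stands between C4 and N8 in the ring, and N7 and N3 make up the other side. As drawn, the step reads `C[c:4]1[n:7][n:3][n:8](-c2ccccc2OC(F)(F)F)[n:2]1>>C[C:4]#[N+:2][N-:8]c1ccccc1OC(F)(F)F.[N:7]#[N:3]`.

The step drawn here, read from left to right, is a loss of dinitrogen from a 2-substituted tetrazole to a nitrile imine.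

C4-N7 breaks and N8-N3 breaks. On the right, C4-N2 is drawn as a triple bond, with a positive formal charge on N2 and a negative one on N8, and N3-N7 is the triple bond of dinitrogen. The methyl group stays on C4 and the phenyl ring stays on N8.

The saddle point and the minima on both sides were optimised at B3LYP-D3(BJ)/def2-SVP, and every other level is a single point on those geometries. How high is the saddle point at each level? How far does each value lie from that of the geometry's own level?

Unless something else is named, an energy here is an electronic energy at B3LYP-D3(BJ)/def2-SVP in the gas phase and a barrier is counted from the reactant at its lowest located minimum. For the step as optimised, the calculation finds a 34.5 kcal/mol barrier in electronic energy above the reactant at its lowest located minimum at B3LYP-D3(BJ)/def2-SVP in the gas phase. A first single point gives a 35.0 kcal/mol barrier in electronic energy above the reactant at its lowest located minimum at B3LYP/6-31G(d)//B3LYP-D3(BJ)/def2-SVP in the gas phase. The next one brings a 40.3 kcal/mol barrier in electronic energy above the reactant at its lowest located minimum at M06-2X/6-311+G(d,p)//B3LYP-D3(BJ)/def2-SVP in the gas phase. Its partner with another basis set yields a 43.1 kcal/mol barrier in electronic energy above the reactant at its lowest located minimum at M06-2X/6-31G(d)//B3LYP-D3(BJ)/def2-SVP in the gas phase. The last single point gives a 42.0 kcal/mol barrier in electronic energy above the reactant at its lowest located minimum at ωB97X-D/6-311+G(d,p)//B3LYP-D3(BJ)/def2-SVP in the gas phase.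

The two sides of the reaction come next. How do the separate molecules on the right stand against the reactant on the left? For the optimised structures the calculation finds a reaction energy that comes to 16.3 kcal/mol in electronic energy between the separate, relaxed molecules of the two sides at B3LYP-D3(BJ)/def2-SVP in the gas phase. The first single point brings a reaction energy that comes to 15.3 kcal/mol in electronic energy between the separate, relaxed molecules of the two sides at B3LYP/6-31G(d)//B3LYP-D3(BJ)/def2-SVP in the gas phase. Next stands a reaction energy that comes to 14.4 kcal/mol in electronic energy between the separate, relaxed molecules of the two sides at M06-2X/6-311+G(d,p)//B3LYP-D3(BJ)/def2-SVP in the gas phase. Then comes a reaction energy that comes to 19.8 kcal/mol in electronic energy between the separate, relaxed molecules of the two sides at M06-2X/6-31G(d)//B3LYP-D3(BJ)/def2-SVP in the gas phase. The last single point yields a reaction energy that comes to 19.0 kcal/mol in electronic energy between the separate, relaxed molecules of the two sides at ωB97X-D/6-311+G(d,p)//B3LYP-D3(BJ)/def2-SVP in the gas phase.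

Now the barriers once again, as shifts, in the same sequence. For the first single point, set against B3LYP-D3(BJ)/def2-SVP, B3LYP/6-31G(d)//B3LYP-D3(BJ)/def2-SVP moves the barrier, counted from the reactant at its lowest located minimum, by 0.5 kcal/mol: the two values count as about the same; both barriers are in electronic energy in the gas phase. For the second, set against B3LYP-D3(BJ)/def2-SVP, M06-2X/6-311+G(d,p)//B3LYP-D3(BJ)/def2-SVP raises the barrier, counted from the reactant at its lowest located minimum, by 5.8 kcal/mol; both barriers are in electronic energy in the gas phase. For the third, set against B3LYP-D3(BJ)/def2-SVP, M06-2X/6-31G(d)//B3LYP-D3(BJ)/def2-SVP raises the barrier, counted from the reactant at its lowest located minimum, by 8.6 kcal/mol; both barriers are in electronic energy in the gas phase. For the last, set against B3LYP-D3(BJ)/def2-SVP, ωB97X-D/6-311+G(d,p)//B3LYP-D3(BJ)/def2-SVP raises the barrier, counted from the reactant at its lowest located minimum, by 7.5 kcal/mol; both barriers are in electronic energy in the gas phase.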